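A chain of six carbons that wants to become a ring: that was the forecaster's first thought, and I start there too. The reactant is `[CH2:2]=[CH:7]/[CH:8]=[C:5](\[CH:6]=[CH2:1])C(N)=O`. I trace the chain by its labels: C1, C6, C5, C8, C7, C2. The carboxamide group stands on C5, an inner carbon of that chain. The product is `NC(=O)[C:5]1=[CH:6][CH2:1][CH2:2][CH:7]=[CH:8]1`, a six-membered ring. I read off what has to happen. C2-C1 forms, and that is the only new bond. Nothing breaks. C6-C1 drops to a single bond. C2-C7 drops to a single bond. C8-C5 drops to a single bond. C5-C6 rises to a double bond, and C7-C8 rises to a double bond. Good. That much is drawing.

Now the forecast, which was made from the structures alone. The forecaster reasoned that the lowest minimum of the reactant would be the extended conformer. It thought that the chain would therefore have to pay for turning about the two single bonds next to the middle double bond. On top of that it expected the cost of the closure itself, since the forming bond should give back little until the two ends are close. The forecaster judged that the amide, placed on an inner carbon, would take a little off the barrier. For the two ends it expected a separation short of mere contact yet still long for a bond. The forecaster pictured a cyclic array of six carbons reorganising all at once, so it expected a saddle point midway along the path.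

I turn to the calculation, geometry first. How close are the two ends at the top? The optimised saddle point has a C2-C1 distance of 2.27 Å at the transition state. On that separation: the forecast of 2.20 Å for C2-C1 was 0.07 Å too short, which counts as a hit. For scale, the closed ring ends with a C2-C1 distance of 1.53 Å at the product end of the path.

Next question: how far have the bonds come? One convention before I go on: the bond orders are of Wiberg's kind, in the IAO basis and the charges are IAO charges, at B3LYP-D3(BJ)/def2-SVP. The new contact appears as C2-C1 with a bond order of 0.42 at the transition state. Around the ring I find C6-C1 with a bond order of 1.50 and C2-C7 with a bond order of 1.47. The middle one is C8-C5 with a bond order of 1.38. The remaining two are C5-C6 with a bond order of 1.38 and C7-C8 with a bond order of 1.44. As a measure of progress, C2-C1 has covered 41% of the way to its product bond order. The blind forecast that the transition state would be central holds: the saddle point is central. I also note that the path has a single stage.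

Do the ends take up charge? C2 carries -0.27 e on C2 at the reactant end of the path and -0.26 e on C2 at the transition state. C1 carries -0.28 e on C1 at the reactant end of the path and -0.27 e on C1 at the transition state.

Only the energies remain. The convention, stated once: what follows is electronic energy with zero-point energy at ωB97X-D/def2-TZVP on geometries from B3LYP-D3(BJ)/def2-SVP in the gas phase wherever nothing else is named, with each barrier counted from the reactant at its lowest located minimum. The ring closure comes with a -19.9 kcal/mol reaction energy in electronic energy with zero-point energy between the separate, relaxed molecules of the two sides at ωB97X-D/def2-TZVP//B3LYP-D3(BJ)/def2-SVP in the gas phase. How high is the climb? The computed path shows a barrier in electronic energy with zero-point energy above the reactant at its lowest located minimum at ωB97X-D/def2-TZVP//B3LYP-D3(BJ)/def2-SVP in the gas phase that comes to 27.8 kcal/mol. Set against this height, the blind forecast of 30.0 kcal/mol for the barrier in electronic energy with zero-point energy above the reactant at its lowest located minimum at ωB97X-D/def2-TZVP//B3LYP-D3(BJ)/def2-SVP in the gas phase was 2.2 kcal/mol too high.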